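Note to self, the reaction as drawn: `CC(=O)[N-:4]/[N+:2](C)=[N:3]/C1CC1.C[CH:7]=[CH2:6]>>CC(=O)[N:4]1[N:2](C)[N:3](C2CC2)[CH2:6][C@@H:7]1C`

Groups at the reacting atoms, going along the nitrogen chain. N4 carries an acetyl group, attached through its carbonyl carbon, and N4 has the formal negative charge. N2, the middle nitrogen, carries a methyl group and the formal positive charge. N3 carries a cyclopropyl group, attached through one ring carbon, and is double-bonded to N2. The other partner, `[CH2:6]=[CH:7]C`, is propene. C6 is its methylene end, with two hydrogens and no other group. C7 is the other alkene carbon, with one hydrogen and a methyl group. So the four atoms that get new bonds read like this: acetyl on N4, cyclopropyl on N3, methyl on C7, only hydrogens on C6.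

The step drawn here, read from left to right, is a 1,3-dipolar cycloaddition of an azimine to an alkene.

Now the account of the bonds. The two ends of the nitrogen chain, N3 and N4, are the atoms that take up the alkene carbons. Two bonds form: N3-C6 and N4-C7. Read with the groups, the nitrogen with the cyclopropyl group goes onto the methylene end, and the nitrogen with the acetyl group goes onto the carbon with the methyl group. N3-N2 drops to a single bond. C6-C7 drops to a single bond. Nothing is marked as breaking outright, and both of these bonds stay in the product as single bonds. The formal charges on N4 and N2 are gone in the product as drawn.

The product is a five-membered ring of three nitrogens in a row and two carbons, with no double bond left in the ring. Every group comes along unchanged: the acetyl group stays on N4, the methyl group on N2, the cyclopropyl group on N3. C6 is now a ring methylene. C7 keeps its methyl group and one hydrogen, and it is drawn as a stereocentre in `CC(=O)N1[C@@H](C)CN(C2CC2)N1C`.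

A bond's progress is the share made of its change in Wiberg bond order from end to end of the path; the energies, electronic, in the gas phase, at B3LYP-D3(BJ)/def2-SVP, count from the complex of the two partners. This step's barrier is 14.6 kcal/mol and its reaction energy -29.4 kcal/mol. At the saddle point N3-C6 measures 2.08 Å (bond order 0.41) and N4-C7 measures 2.16 Å (bond order 0.34). The 45 steps of its class, computed alike, have a median of 39% for how far the two forming bonds have come at the saddle point, and eight of ten lie between 35% and 41%; here it is 39% on the mean: this step lies inside that span. These steps split at their median reaction energy, -26.9 kcal/mol: the more downhill half has its saddle points at a median of 38%, the other half at 40%: in this class the bonds have come less far at the saddle points of the more downhill steps; this step is of the more downhill half. Its class beside two others computed alike, in the order of their median reaction energies; each gives that median and the median of how far the bonds have come at the saddle points: a Diels-Alder reaction, 3,848 steps: -34.9 kcal/mol, 35%; this step's class, 45 steps: -26.9 kcal/mol, 39%; a loss of carbon dioxide from a 1,3,4-oxathiazol-2-one to a nitrile sulfide, 44 steps: +8.6 kcal/mol, 62%. Within 4 points of the median of this step's class: there lie eight of ten or more of its steps, and so much a next step of the class has to allow for; less far the more downhill that next step is.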